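`C[N-:1][N+:7]#[C:2]C(F)(F)F.N#C/[CH:9]=[CH:8]/C#N>>C[N:1]1[N:7]=[C:2](C(F)(F)F)[C@H:9](C#N)[C@H:8]1C#N`

`CC[C:2]#[N+:7][N-:1]C.N#C/[CH:9]=[CH:8]/C#N>>CC[C:2]1=[N:7][N:1](C)[C@H:8](C#N)[C@H:9]1C#N`

The two reactions shown share their class: either one, taken from left to right as drawn, is a 1,3-dipolar cycloaddition of a nitrile imine to an alkene.

Both reactions use the same alkene, with C9 doubly bonded to C8, a cyano group on each of those two carbons and the pair trans as drawn. Both nitrile imines carry a methyl group on N1. On the left-hand side of each reaction stand these two separate molecules. The nitrile imine is a chain of N1, N7 and C2, with a formal minus charge on N1, a formal plus charge on N7 and a triple bond C2-N7. The right-hand side is one uncharged molecule, with a ring of five atoms: N1, N7, C2, C9 and C8. Two bonds form, C2-C9 and N1-C8, and they close that ring. C9-C8 drops to a single bond, and C2-N7, triple on the left, is drawn double on the right. The one group that differs sits on C2: a trifluoromethyl group in the trifluoromethyl member, an ethyl group in the ethyl member. On both sides it is bonded directly to C2, an atom whose bonds change. On the right-hand side, C2 is the ring carbon holding the new bond to C9 and the double bond to N7. The new bond N1-C8 lies across the ring, with one atom between C2 and each of its ends.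

Which member has the lower, that is the more negative, reaction energy is said only for differences above 1.0 kcal/mol; a reaction energy is, for both members, the difference between the separate, relaxed molecules of the two sides, left-hand side subtracted from right-hand side; the same structures, those optimised at B3LYP-D3(BJ)/def2-SVP, are used at both levels; the reaction energies compared are electronic ones, for the gas phase. The trifluoromethyl member's reaction energy at B3LYP-D3(BJ)/def2-SVP amounts to -60.1 kcal/mol, the ethyl member's to -60.7 kcal/mol: a difference of 0.6 kcal/mol, too close to call. The reaction energies at ωB97M-V/def2-TZVP are -66.0 kcal/mol (the trifluoromethyl member) and -68.4 kcal/mol (the ethyl member); the ethyl member's reaction energy is the lower of the two, by 2.4 kcal/mol. The ethyl member's reaction energy less the trifluoromethyl member's equals the energy of an exchange on paper, in which the ethyl member's reaction runs forwards and the trifluoromethyl member's backwards. On going from B3LYP-D3(BJ)/def2-SVP to ωB97M-V/def2-TZVP the reaction energy of the trifluoromethyl member shifts by -5.9 kcal/mol, the one of the ethyl member by -7.7 kcal/mol; the difference between the two changes by 1.8 kcal/mol, from -0.6 kcal/mol to -2.4 kcal/mol. For this class the count runs over 149 pairs, which draw on 178 reactions: one reaction energy shifts by 5.2 kcal/mol and a pair's difference by 0.6 kcal/mol (median sizes); in eight pairs out of ten the difference changes by 1.0 kcal/mol at most; of 101 pairs with a lower member at B3LYP-D3(BJ)/def2-SVP, that member is still the lower at ωB97M-V/def2-TZVP in 83, the other one in 3, and the call is too close in 15; the pairs counted for the class include this pair. If a further pair from the class is to be judged, take the difference as it stands at B3LYP-D3(BJ)/def2-SVP and use that value at ωB97M-V/def2-TZVP: eight pairs out of ten stay within 1.0 kcal/mol; the ranking is kept in 83 of 101 ranked pairs; for a single reaction energy the median shift is 5.2 kcal/mol: at least twice a difference's 0.6 kcal/mol; agreement between the two settings is counted; the accuracy of either level is a separate matter. For this pair the rule is off by 1.8 kcal/mol, a miss outside the 1.0 kcal/mol that covers eight pairs in ten; at B3LYP-D3(BJ)/def2-SVP no lower member can be named, while at ωB97M-V/def2-TZVP the ethyl member lies lower.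

How often such an estimate holds was counted on some computed cases of the class; for further cases it may hold less often.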